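What sits on the atoms that are going to react? One molecule is `CC(C)(C)[C:1]#[N+:4][N-:7]C`. Its C1 carries a tert-butyl group and is drawn with a triple bond to N4, which bears a formal positive charge. N7 stands next to N4, bears a formal negative charge and carries a methyl group. The other molecule is `N#CC[CH:9]=[CH2:8]`. Its double bond joins C9 to C8. C9 holds one hydrogen and a cyanomethyl group, a methylene that leads on to a cyano group, while C8 is a bare methylene end with no substituent.

Which bonds can this pair make? C1 and N7 are the two ends of a chain of three atoms, and C8 and C9 are the two ends of the double bond, so a ring of five atoms closes when each end of the chain finds one of those carbons. The fork lies in which end finds which carbon. On the substituted carbon at nitrogen path, C1-C8 and N7-C9 form: `CC(C)(C)[C:1]#[N+:4][N-:7]C.N#CC[CH:9]=[CH2:8]>>CC(C)(C)[C:1]1=[N:4][N:7](C)[C@@H:9](CC#N)[CH2:8]1`. On the substituted carbon at carbon path, C1-C9 and N7-C8 form: `CC(C)(C)[C:1]#[N+:4][N-:7]C.N#CC[CH:9]=[CH2:8]>>CC(C)(C)[C:1]1=[N:4][N:7](C)[CH2:8][C@H:9]1CC#N`. In both products the bond between C8 and C9 drops to a single bond, and the triple bond between C1 and N4 drops to a double bond. The cyanomethyl group ends up on the ring carbon next to N7 in the one product and next to C1 in the other.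

What should the structures alone lead one to expect? The forecaster reasoned that C1 would be the nucleophilic end of the dipole, with the unsubstituted C8 as its natural partner. It judged that the cyanomethyl group on C9 would be too weakly withdrawing to reverse this. It reasoned that joining C1 to C9 would bring the tert-butyl group and the cyanomethyl arm together at the forming bond. It expected N7 at C9 to place that arm beside the small methyl group, and it thought that the tert-butyl end would then meet a bare methylene. The forecaster expected that the substituted carbon at nitrogen path would have the lower barrier, and that the two barriers would stand apart by a clear margin.

Here the level is ωB97M-V/def2-TZVP//B3LYP-D3(BJ)/def2-SVP in the gas phase, energies are told in electronic energy and a barrier is measured from the separated molecules, save where something else is named. The blind forecast that the substituted carbon at nitrogen path would have the lower barrier holds: the barrier in electronic energy above the separated molecules at ωB97M-V/def2-TZVP//B3LYP-D3(BJ)/def2-SVP in the gas phase on the substituted carbon at carbon path, 5.3 kcal/mol, is higher than that on the substituted carbon at nitrogen path, 2.7 kcal/mol. On the size of the gap, the blind forecast of 3.5 kcal/mol for the gap by which the substituted carbon at nitrogen path would lie below the other, both barriers taken in electronic energy above the separated molecules at ωB97M-V/def2-TZVP//B3LYP-D3(BJ)/def2-SVP in the gas phase, came out 0.9 kcal/mol too large, which counts as a hit.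

What do the two saddle points look like? The bond orders are of Wiberg's kind, in the IAO basis, at B3LYP-D3(BJ)/def2-SVP. In both paths the reacting atoms form a ring of five atoms at the transition state. Take the path that joins C1 to C8. The optimised structure shows lengths of 2.29 Å for C1-C8 and 2.47 Å for N7-C9 at the transition state of the substituted carbon at nitrogen path. C1-C8 has covered 26% of the way to its product bond order, and N7-C9 has covered 21% of the way to its product bond order.

The other path joins C1 to C9, and its optimised structure has lengths of 2.41 Å for C1-C9 and 2.26 Å for N7-C8 at the transition state of the substituted carbon at carbon path. C1-C9 has covered 26% of the way to its product bond order, and N7-C8 has covered 28% of the way to its product bond order. On the timing of this pair of bonds, at the transition state of the substituted carbon at carbon path, N7-C8 and C1-C9 are about equally far along.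

Where do these saddle points lie along their paths? The transition state is early in both paths.

What is the verdict between the two paths? The substituted carbon at nitrogen path is favoured over the substituted carbon at carbon path, of the paths computed. Put as one figure, the barrier in electronic energy above the separated molecules at ωB97M-V/def2-TZVP//B3LYP-D3(BJ)/def2-SVP in the gas phase of the substituted carbon at carbon path lies 2.6 kcal/mol above that of the substituted carbon at nitrogen path.

How do the two products compare with the separate starting molecules? The reaction energy in electronic energy between the separate, relaxed molecules of the two sides at ωB97M-V/def2-TZVP//B3LYP-D3(BJ)/def2-SVP in the gas phase on the substituted carbon at nitrogen path, -72.8 kcal/mol, is lower than that on the substituted carbon at carbon path, -70.4 kcal/mol.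

Is there a second view of the same pair of barriers? The method that supplied the geometries gives its own two values. The barrier in electronic energy above the separated molecules at B3LYP-D3(BJ)/def2-SVP in the gas phase on the substituted carbon at carbon path, 1.4 kcal/mol, is higher than that on the substituted carbon at nitrogen path, -1.2 kcal/mol.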